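Bonds to make and break in `CCO[CH2:3][C:2](=O)[CH:8]=[N+:6]=[N-:5]>>CCO[CH2:3][CH:8]=[C:2]=O.[N:6]#[N:5]`: C3-C8 forms, C3-C2 breaks, and C8-N6 breaks.

As drawn, from left to right, this step is a Wolff rearrangement.

Start with the reactant, `CCO[CH2:3][C:2](=O)[CH:8]=[N+:6]=[N-:5]`. Reading from the left: an ethyl group on an ether oxygen, then the methylene carbon C3, the carbonyl carbon C2, C8, and the two nitrogens N6 and N5. This is an alpha-diazo ketone with an ethoxymethyl group on the carbonyl carbon. C2 carries the carbonyl oxygen, C3 and C8. C8 carries one hydrogen, and its other partners are C2 and N6. N6 is double-bonded to both C8 and N5, with a formal plus charge on N6 and a formal minus charge on N5; the molecule as a whole is neutral. C3 carries two hydrogens and the ether oxygen, and it keeps all three through the step. None of the bonds that change touches the ethyl group, the ether oxygen or the carbonyl oxygen.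

Note the swap of partners: C3 parts from C2 and ends on C8, its neighbour's neighbour, taking the ether side chain with it. C8 gives up N6 and takes C3. The two nitrogens leave as a unit, dinitrogen, `[N:6]#[N:5]`, and N6-N5, double as drawn in the reactant, is triple there. C2-C8, single as drawn in the reactant, rises to a double bond. The other product, `CCO[CH2:3][CH:8]=[C:2]=O`, is a ketene: C8 now bears C3 and one hydrogen, and C2, which began with three neighbours, bears just C8 and the oxygen, with a double bond to each.

Electronic energies in the gas phase, barriers from the reactant at its lowest located minimum; both levels on geometries from B3LYP-D3(BJ)/def2-SVP.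

-6.8 kcal/mol: by so much this step's barrier moves from B3LYP-D3(BJ)/def2-SVP, 45.1 kcal/mol, to ωB97M-V/def2-TZVP, 38.3 kcal/mol.

Eight of ten of the 97 steps of its class computed alike show a move between -11.1 kcal/mol and -8.2 kcal/mol, with a median of -10.2 kcal/mol: this step lies over the upper end of that span.

Add the class's median to a barrier at B3LYP-D3(BJ)/def2-SVP: in eight of ten or more of these steps the sum lay within 2.0 kcal/mol of the barrier at ωB97M-V/def2-TZVP; on a next step of the class allow for as much.

Held against this step: the sum, 34.9 kcal/mol, lies 3.4 kcal/mol from the barrier at ωB97M-V/def2-TZVP, 38.3 kcal/mol: outside the allowance.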